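Picture what the forecaster had in front of it. It had two drawn reactants, one drawn product, and the list of bonds that change. It had no geometry of the saddle point, no energy, no bond order. You are in the same position for the next few minutes, so look at the drawings with me.

The whole step is `[C-:8]#[O+:7].C/C=[C:9](\N)[NH:1]O>>C/C=[C:9](\N)[C:8](=[O:7])[NH:1]O`. To keep the names straight, partner A is `[C-:8]#[O+:7]`, which bears O7 and C8, and partner B is `C/C=[C:9](\N)[NH:1]O`, which bears N1 and C9. What has to happen? C8 goes in between C9 and N1. The bond C8-C9 forms, the bond N1-C8 forms, and the bond N1-C9 breaks. O7 stays on C8 throughout. At the saddle point the atoms C8, C9 and N1 make a ring of three, and C8-O7 lies outside that ring.

How did the forecaster reason from there? The forecaster reasoned that C8 could both offer its lone pair and accept electrons into an empty orbital. It reasoned that the lone pair on N1 would reach for C8. The link from N1 to C8 was expected to look like a stretched single bond at the saddle point. The forecaster thought that C9 would take up the lone pair of C8 only once its old bond to N1 had begun to give way. The contact between C8 and C9 was therefore expected to be the longer of the two new ones. On the energy, the forecaster argued that an old single bond would have to be taken apart in a tight arrangement of three atoms before the new carbonyl group could pay anything back. The climb should then be a costly one, in the forecaster's view. The forecaster concluded that the saddle point would lie late on the path.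

Now to the optimised structure, starting with the bond to nitrogen. At the saddle point you find an N1-C8 distance of 1.51 Å at the transition state, and in the finished product an N1-C8 distance of 1.37 Å at the product end of the path. On this distance, the blind forecast of 1.60 Å for N1-C8 at the transition state was 0.09 Å too long, which counts as a hit.

What about the carbon-carbon contact? The geometry has a C8-C9 distance of 1.76 Å, against a C8-C9 distance of 1.49 Å at the product end of the path. The blind forecast of 2.10 Å for C8-C9 at the transition state was 0.34 Å too long.

The old bond is the third side of the ring. It starts from an N1-C9 distance of 1.42 Å at the reactant end of the path and stands at an N1-C9 distance of 1.74 Å at the transition state.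

Lengths are one measure; bond orders are another, and you need a convention for them: by bond order is meant the Wiberg bond order in the IAO basis, by charge the IAO charge, at B3LYP-D3(BJ)/def2-SVP. With that in hand, N1-C8 stands at 74% of its change in bond order at the transition state. For the other new bond, C8-C9 stands at 54% of its change in bond order, and for the old one, N1-C9 stands at 49% of its change in bond order. As for the two bonds at C9, C8-C9 and N1-C9 are about equally far along at the transition state. Over the whole ring, the three forming and breaking bonds have made 59% of their change in bond order on average at the transition state. Does the path show separate episodes? In the calculation, along the path the bonds change in one stage. Where on the path does that put the saddle point? The blind forecast that the transition state would be late does not hold: the saddle point is central.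

Which way does charge move between the two molecules? At the saddle point partner A has taken up 0.34 e of charge at the transition state. The frontier orbitals of the separate molecules can be set beside that: the gap from the HOMO of partner A to the LUMO of partner B at B3LYP-D3(BJ)/def2-SVP, 11.6 eV, is larger than the gap from the HOMO of partner B to the LUMO of partner A at B3LYP-D3(BJ)/def2-SVP, 4.4 eV.

How high is the climb? A word on bookkeeping before any energy: energies are given in electronic energy at ωB97M-V/def2-TZVP//B3LYP-D3(BJ)/def2-SVP in the gas phase, unless something else is named, and a barrier is counted from the separated molecules. You can split the barrier, at the level of the geometry, into what it costs to bend each molecule into its saddle-point shape and what the two bent molecules then do to each other. Here the 9.6 kcal/mol of electronic energy to distort partner A, the 44.5 kcal/mol of electronic energy to distort partner B and the electronic interaction energy of 3.2 kcal/mol between them add up to the barrier of 57.3 kcal/mol in electronic energy above the separated molecules at B3LYP-D3(BJ)/def2-SVP in the gas phase. Between the two molecules, the electronic distortion energy of partner B at B3LYP-D3(BJ)/def2-SVP in the gas phase, 44.5 kcal/mol, is larger than that of partner A, 9.6 kcal/mol.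

One further functional on the same structures yields a barrier of 67.8 kcal/mol in electronic energy above the separated molecules at M06-2X/def2-TZVP//B3LYP-D3(BJ)/def2-SVP in the gas phase. The reference value of this account is a barrier of 68.8 kcal/mol in electronic energy above the separated molecules at ωB97M-V/def2-TZVP//B3LYP-D3(BJ)/def2-SVP in the gas phase. Against that value, the blind forecast of 36.0 kcal/mol for the barrier in electronic energy above the separated molecules at ωB97M-V/def2-TZVP//B3LYP-D3(BJ)/def2-SVP in the gas phase was 32.8 kcal/mol too low.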